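Start with the groups at the reacting atoms, which you can read straight off this drawing: `C[C:1](C/[C:8](O)=[C:9](\C)O)=[O:2]>>C[C:1]12C[C:8]1(O)[C:9](C)(O)[O:2]2`. A carbon-carbon bond forms, a carbon-oxygen bond forms, a carbon-carbon double bond becomes a single bond and a carbon-oxygen double bond becomes a single bond: this pattern the step shares with the other members of its class, steps that start from one molecule, all from a public data set, all recomputed alike. For the class it counts which bonds change and which of them share an atom, nothing else in the molecule; no member has more than 9 non-hydrogen atoms. What do you see in the reactant? It is an open chain holding a ketone and an enediol, with one methylene group between them. C1 is the ketone carbon: it carries a methyl group and that methylene group, and it has its double bond to O2. The methylene group links C1 to C8, one end of the carbon-carbon double bond. C8 bears a hydroxyl group. C9, the other end, bears a hydroxyl group and a methyl group. Which bonds change? C8-C1 forms and C9-O2 forms, while C8-C9 drops to a single bond and C1-O2 drops to a single bond. At the saddle point the reacting atoms form a ring of four atoms. And what is new in the product? Two rings share the new C8-C1 bond: a three-membered ring of C1, C8 and the methylene carbon, and a four-membered ring of C1, C8, C9 and O2. O2 is now an ether oxygen joining C1 to C9, and C9 carries it beside its hydroxyl and methyl groups.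
Geometries from B3LYP-D3(BJ)/def2-SVP; on them electronic energies in the gas phase, barriers from the minimum at the reactant end of the path. From B3LYP-D3(BJ)/def2-SVP to ωB97M-V/def2-TZVP this step's barrier goes from 66.4 kcal/mol to 64.4 kcal/mol: by -2.0 kcal/mol. Over 118 steps of the class, computed alike, that change has a median of -2.7 kcal/mol; its middle eight tenths run from -4.7 kcal/mol to -1.2 kcal/mol: this step lies inside that span. For a next step computed alike expect the barrier at ωB97M-V/def2-TZVP within 2.0 kcal/mol of its barrier at B3LYP-D3(BJ)/def2-SVP plus the class's median: in the class itself that held for eight of ten or more of the steps. This step's own barriers, 66.4 kcal/mol at B3LYP-D3(BJ)/def2-SVP and 64.4 kcal/mol at ωB97M-V/def2-TZVP, differ by 2.0 kcal/mol; the class's median added gives a sum of 63.7 kcal/mol, 0.7 kcal/mol away: within the allowance. This step belongs to the 118 steps counted.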